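Start with what is drawn, before any energy is asked for. The lactone `O=[C:2]1[CH2:3][C@:7](c2ccc(Br)cc2)(C(F)(F)F)[O:6]1` is drawn with a four-membered ring. C2 carries the carbonyl oxygen and is bonded to C3 and O6. C3 is a methylene group standing between C2 and C7. C7 bears both the bromophenyl ring and the trifluoromethyl group, and it is bonded to O6 as well. All the substitution sits on C7, then, and the other ring carbons carry nothing beyond the carbonyl oxygen and two hydrogens.

What has to be known first is how this ring can come apart. It can fall into two molecules in two ways, each time by breaking two opposite ring bonds. On the loss of carbon dioxide path C3-C2 and C7-O6 break, while C3-C7 rises to a double bond and O6-C2 rises to a double bond. The whole change reads `O=[C:2]1[CH2:3][C@:7](c2ccc(Br)cc2)(C(F)(F)F)[O:6]1>>O=[C:2]=[O:6].FC(F)(F)[C:7](c1ccc(Br)cc1)=[CH2:3]`. On the loss of a ketene path C3-C7 and O6-C2 break, while C3-C2 rises to a double bond and C7-O6 rises to a double bond. That change reads `O=[C:2]1[CH2:3][C@:7](c2ccc(Br)cc2)(C(F)(F)F)[O:6]1>>O=[C:2]=[CH2:3].FC(F)(F)[C:7](c1ccc(Br)cc1)=[O:6]`. The same four ring bonds take part in both, with their roles exchanged.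

What could be said from the structures alone about these two paths? The forecaster reasoned that carbon dioxide was an exceptionally stable small molecule. It reasoned that its loss would be strongly downhill. The forecaster argued that ketene was a reactive fragment and that the trifluoromethyl group would weaken the carbon-oxygen double bond forming at C7. The forecaster expected the ketene path to be far less favourable in energy, and it thought that the transition state would inherit part of that penalty. The forecaster thought that C7 would take on positive character during loss of carbon dioxide and that the bromophenyl ring could delocalise it. The forecaster reasoned that breaking C3-C7 would put negative character on C3 with no help from the aryl group. The forecaster expected that the loss of carbon dioxide path would have the clearly lower barrier, and it guessed a definite size for the gap.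

The level is ωB97M-V/def2-TZVP//B3LYP-D3(BJ)/def2-SVP in the gas phase and the energies are given in electronic energy, unless something else is named; a barrier is counted from the reactant at its lowest located minimum. Concerning the order of the two barriers, the blind forecast that the loss of carbon dioxide path would have the lower barrier holds: the barrier in electronic energy above the reactant at its lowest located minimum at ωB97M-V/def2-TZVP//B3LYP-D3(BJ)/def2-SVP in the gas phase on the loss of a ketene path, 58.8 kcal/mol, is higher than that on the loss of carbon dioxide path, 45.4 kcal/mol. The blind forecast of 8.0 kcal/mol for the gap by which the loss of carbon dioxide path would lie below the other, both barriers taken in electronic energy above the reactant at its lowest located minimum at ωB97M-V/def2-TZVP//B3LYP-D3(BJ)/def2-SVP in the gas phase, came out 5.4 kcal/mol too small.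

Two heights leave open what stands at the top of each path. Each optimised saddle point can be asked for the distances of its two breaking bonds. One has 1.77 Å for C3-C2 and 2.17 Å for C7-O6 at the transition state of the loss of carbon dioxide path. The other has 2.25 Å for C3-C7 and 1.79 Å for O6-C2 at the transition state of the loss of a ketene path.

With both structures described, what is the verdict between the two computed paths? The loss of carbon dioxide path is favoured over the loss of a ketene path, of the paths computed, and the barrier in electronic energy above the reactant at its lowest located minimum at ωB97M-V/def2-TZVP//B3LYP-D3(BJ)/def2-SVP in the gas phase of the loss of a ketene path lies 13.4 kcal/mol above that of the loss of carbon dioxide path.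

A sceptic will still ask what separates the two saddle points, one question at a time. A distance alone leaves open how much of a bond has gone, and that needs a second measure. Bond orders are Wiberg bond orders in the IAO basis, at B3LYP-D3(BJ)/def2-SVP. How much of the change has been made at each saddle point? The mean share of their change in bond order that the two breaking bonds have made at the transition state of the loss of carbon dioxide path, 60%, and that at the transition state of the loss of a ketene path, 62%, are about the same. Does one bond of a pair move on ahead of its partner? C7-O6 is further along than C3-C2 at the transition state of the loss of carbon dioxide path. How evenly does each pair move, then? The synchronicity at the transition state of the loss of a ketene path, 0.94, is larger than that at the transition state of the loss of carbon dioxide path, 0.66.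

Where does each saddle point stand between the reactant and the products? The transition state of the loss of carbon dioxide path is central, and the transition state of the loss of a ketene path is late.

And what of the two sides of each reaction, taken as separate molecules? The reaction energy in electronic energy between the separate, relaxed molecules of the two sides at ωB97M-V/def2-TZVP//B3LYP-D3(BJ)/def2-SVP in the gas phase on the loss of carbon dioxide path, -9.2 kcal/mol, is lower than that on the loss of a ketene path, 31.8 kcal/mol.

One check remains, on the energies themselves: does the order of the barriers depend on the method that gave them? The same question goes to the method used for the geometries. The barrier in electronic energy above the reactant at its lowest located minimum at B3LYP-D3(BJ)/def2-SVP in the gas phase on the loss of a ketene path, 52.6 kcal/mol, is higher than that on the loss of carbon dioxide path, 38.0 kcal/mol.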